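Let us start with what the drawing tells us. In `CCC(=O)[C@H:6]([CH:8]=[CH2:3])[O:7][C:2](C)=[CH2:1]` the carbon C6 carries three things: the propanoyl group, the vinyl group made of C8 and C3, and the ether oxygen O7. On the other side of O7 sits C2, which bears a methyl group and the methylene end C1. So we have an allyl unit and a vinyl unit joined through oxygen, with a ketone right next to the carbon that must let the oxygen go.

Now to the product, `CCC(=O)/[CH:6]=[CH:8]/[CH2:3][CH2:1][C:2](C)=[O:7]`. C1-C3 forms and O7-C6 breaks. C2-O7 rises to a double bond, giving the methyl ketone, and C6-C8 rises to a double bond next to the old ketone. C1-C2 drops to a single bond, and C8-C3 drops to a single bond as well. At the saddle point the reacting atoms form a ring of six atoms, a chair.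

How high is the climb to that chair, and how does the answer depend on the level we ask? We need a convention: barriers are counted from the reactant at its lowest located minimum; unless something else is named they are given in electronic energy, in the gas phase, at B3LYP-D3(BJ)/def2-SVP. On its own geometries the calculation gives a barrier in electronic energy above the reactant at its lowest located minimum at B3LYP-D3(BJ)/def2-SVP in the gas phase that comes to 24.2 kcal/mol. The other side of the step lies at a reaction energy in electronic energy between the separate, relaxed molecules of the two sides at B3LYP-D3(BJ)/def2-SVP in the gas phase that comes to -23.4 kcal/mol.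

From here on we keep those optimised structures as they are and change only the name on the board. We begin with the same name minus its correction term, where we find a barrier in electronic energy above the reactant at its lowest located minimum at B3LYP/def2-SVP//B3LYP-D3(BJ)/def2-SVP in the gas phase that comes to 25.3 kcal/mol. As for the shift, going from B3LYP-D3(BJ)/def2-SVP to B3LYP/def2-SVP//B3LYP-D3(BJ)/def2-SVP, in electronic energy in the gas phase, raises the barrier, counted from the reactant at its lowest located minimum, by 1.1 kcal/mol.

What comes with the next name on our board? Here we get a barrier in electronic energy above the reactant at its lowest located minimum at PBE0-D3(BJ)/def2-TZVP//B3LYP-D3(BJ)/def2-SVP in the gas phase that comes to 26.6 kcal/mol, and going from B3LYP-D3(BJ)/def2-SVP to PBE0-D3(BJ)/def2-TZVP//B3LYP-D3(BJ)/def2-SVP, in electronic energy in the gas phase, raises the barrier, counted from the reactant at its lowest located minimum, by 2.4 kcal/mol.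

Next we write down a barrier in electronic energy above the reactant at its lowest located minimum at M06-2X/6-31G(d)//B3LYP-D3(BJ)/def2-SVP in the gas phase that comes to 31.5 kcal/mol. Against our starting point, going from B3LYP-D3(BJ)/def2-SVP to M06-2X/6-31G(d)//B3LYP-D3(BJ)/def2-SVP, in electronic energy in the gas phase, raises the barrier, counted from the reactant at its lowest located minimum, by 7.3 kcal/mol.

Two names remain, and they belong to one family. For the one with the geometry's basis set, going from B3LYP-D3(BJ)/def2-SVP to ωB97X-D/def2-SVP//B3LYP-D3(BJ)/def2-SVP, in electronic energy in the gas phase, raises the barrier, counted from the reactant at its lowest located minimum, by 7.4 kcal/mol. For the other, going from B3LYP-D3(BJ)/def2-SVP to ωB97M-V/def2-TZVP//B3LYP-D3(BJ)/def2-SVP, in electronic energy in the gas phase, raises the barrier, counted from the reactant at its lowest located minimum, by 6.9 kcal/mol.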